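The forecaster's first thought on seeing the structures concerned the two double bonds of the substrate. The reaction as drawn is `O[C@@H]1[C@H](O)CC[C@]2(OC/C(=C/[CH:3]=[CH2:6])[C@H]12)OC.c1(F)ccc([C:9]#[N+:5][O-:4])cc1>>c1(ccc(cc1)F)[C:9]1=[N:5][O:4][C@H:3]([CH2:6]1)/C=C1\[C@@H]2[C@H](O)[C@@H](CC[C@]2(OC1)OC)O`. In kind, the step is a cycloaddition of a nitrile oxide to a terminal alkene. The substrate carries neighbouring hydroxyl groups on a six-membered carbon ring, and its terminal double bond joins C3 and C6. In the product C6-C9 and C3-O4 are new bonds, C6-C3 falls to a single bond, and C9-N5 falls from a triple to a double bond.

The forecaster was shown the drawings, the changing bonds, the method and what was asked, and no number. The forecaster reasoned that the terminal double bond should be the open one of the pair. The forecaster reasoned that conjugation with the inner double bond would raise the highest occupied orbital. The forecaster thought that allylic stabilisation at C3 would bring the intrinsic barrier a little below that of a simple monosubstituted alkene. Two costs were expected to work against this. The forecaster argued that the hydroxyl groups could attract the nitrile oxide oxygen and that the aryl ring could make contact with the substrate. The forecaster judged that part of this attraction would be lost at the transition state. The forecaster assumed that bending the dipole at C9 and N5 would be the main cost. The forecaster concluded that the barrier would be a balance of these costs against the low intrinsic barrier of a conjugated alkene. The forecaster reasoned that the terminal carbon C6 would attack the nitrile carbon C9 and give the shorter contact. The forecaster thought that conjugation at the substituted C3 would keep the C3-O4 contact longer.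

Both geometries and energies were obtained with a neural network potential, OrbMol v2. The potential imitates ωB97M-V/def2-TZVPD. Geometries and energies both carry a correction from a small network taught on like steps at the potential's target DFT level. Gas-phase electronic energy is meant, measured from the complex of both partners. For this step the calculation returns an activation barrier of 20.2 kcal/mol. The blind guess of 13.0 kcal/mol for the barrier turned out 7.2 kcal/mol too low. Across the whole step there is a reaction energy of -39.5 kcal/mol, from one end of the path to the other. The barrier is counted from one arrangement and conformer of the partners, and a lower one is not ruled out.

Now the structure at the top of that climb. The charges and the Wiberg bond orders stem from GFN2-xTB. The substrate has given up electron density at the saddle point, and the fluorophenyl nitrile oxide has taken up electron density at the transition state. Inside the partners, the optimised structure has a C6-C3 bond order of 1.61 in the transition structure, a C9-N5 bond order of 2.04 and an N5-O4 bond order of 1.38.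

The product has a C6-C9 distance of 1.51 Å in the path's last minimum and a C3-O4 distance of 1.46 Å in the path's last minimum, the yardstick for the two contacts in the saddle point. Turning to the new carbon-carbon contact, the transition state has a C6-C9 bond order of 0.29 at the transition state and a C6-C9 distance of 2.14 Å in the transition state. The forecast of 2.25 Å for C6-C9 lay 0.11 Å too long. The carbon-oxygen contact at the other end shows a C3-O4 bond order of 0.15 and a C3-O4 distance of 2.39 Å in the transition state. The forecast of 2.42 Å for C3-O4 lay 0.03 Å too long.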